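Problem. Two small molecules, `C=[CH:2][OH:9]` and `C/[CH:7]=[CH:4]\N`, combine into one product: `C=[CH:2][OH:9].C/[CH:7]=[CH:4]\N>>C=[CH:2][C@H:7](C)[C@H:4](N)[OH:9]`. How high is the barrier, and how long are C7-C2, C4-O9 and C2-O9 at the transition state? For the convention of the answer, barriers are counted from the separate reactants, each as the data set optimised it on its own; unless something else is named they are given in electronic energy, in the gas phase, at B3LYP-D3/TZVP. The RGD1 data set gives the energies, at B3LYP-D3/TZVP; ours, on the set's geometries, are the bond orders and charges, at B3LYP-D3(BJ)/def2-SVP; the set assigned the saddle point to this reaction with a trained classifier, and it reports no path followed from it at a DFT level.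

Solution. What has to be known before any number is asked for? Which bonds differ between the two sides. In the reactant `C=[CH:2][OH:9]`, C2 is a vinylic carbon that carries the hydroxyl oxygen O9. In the reactant `C/[CH:7]=[CH:4]\N`, C7 bears a methyl group, C4 bears the amino group, and the two carbons share a double bond. In the product `C=[CH:2][C@H:7](C)[C@H:4](N)[OH:9]`, C2 is bonded to C7, and O9 sits on C4 beside the amino group. So C7-C2 forms, C4-O9 forms, and C2-O9 breaks. C4-C7 drops to a single bond. The vinyl group and the hydroxyl group have been added across the double bond of the second reactant.

What kind of transition state does that demand? The four atoms C2, C7, C4 and O9 are joined in a closed loop by the four changing bonds, so the reacting atoms form a ring of four atoms.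

How are the three distances of that ring set at the saddle point? The calculation gives C7-C2 at 1.58 Å and C4-O9 at 2.18 Å and C2-O9 at 1.73 Å at the transition state. O9 stands between two carbons there, and C2-O9 at the transition state, 1.73 Å, is shorter than C4-O9, 2.18 Å.

A distance alone does not say how much bonding is present, so a measure is needed: by bond order is meant the Wiberg bond order in the IAO basis, by charge the IAO charge, at B3LYP-D3(BJ)/def2-SVP on the data set's geometries. How do the two new bonds compare on that measure? The calculation finds that the bond order of C4-O9 at the transition state, 0.27, is smaller than that of C7-C2, 0.87. What share of its change does each of the three bonds show? Here C7-C2 has made 86% of its change in bond order at the transition state, C4-O9 has made 27% of its change in bond order, and C2-O9 has made 50% of its change in bond order. What remains of the former double bond? The calculation shows C4-C7 with a bond order of 1.07. Does the uneven bonding leave charge on the migrating oxygen and on the carbon that receives it? The calculation puts a charge of -0.66 e on O9 and a charge of 0.12 e on C4.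

How high is the climb to such a four-membered ring? The calculation gives a barrier in electronic energy at B3LYP-D3/TZVP in the gas phase (above the separate reactants, each as the data set optimised it on its own) that comes to 49.3 kcal/mol. Where does the product stand against the reactants? The calculation gives a reaction energy in electronic energy at B3LYP-D3/TZVP in the gas phase (between the molecules of the two sides, each as the data set optimised it on its own) that comes to -21.1 kcal/mol. And the way back? For the reverse reaction the calculation gives a 70.4 kcal/mol reverse barrier in electronic energy at B3LYP-D3/TZVP in the gas phase (above the product as the data set optimised it on its own).

Answer: a barrier of 49.3 kcal/mol in electronic energy at B3LYP-D3/TZVP in the gas phase (above the separate reactants, each as the data set optimised it on its own); C7-C2 at 1.58 Å and C4-O9 at 2.18 Å and C2-O9 at 1.73 Å at the transition state.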